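`[H]/N=C/[C:9](O[CH2:1][CH2:8][OH:2])=[O:3]`

To make C1-C9 and O3-H2 and to break C1-C8 and O2-H2 in `[H]/N=C/[C:9](O[CH2:1][CH2:8][OH:2])=[O:3]>>[H]/N=C/[C:9]1([OH:3])O[CH2:1]1.[O:2]=[CH2:8]`, how high a barrier must the step cross, and what is to be allowed for on a next step with the same bond changes?

The bonds that change in this step: a carbon-carbon bond forms, a hydrogen-oxygen bond forms, a carbon-carbon bond breaks, a hydrogen-oxygen bond breaks, a carbon-oxygen single bond becomes a double bond and a carbon-oxygen double bond becomes a single bond; the members of its class, steps that start from one molecule, drawn from two public data sets and recomputed here, share this pattern. Membership goes by the changing bonds and by which of them share an atom, not by what else the molecule bears; the largest member has 10 non-hydrogen atoms.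

The reactant is an ester. Its carbonyl carbon C9 carries the double-bonded O3, the ester oxygen and an imine carbon, whose nitrogen bears a hydrogen. The ester oxygen is joined to C1, a methylene carbon. C1 is joined to C8, a second methylene carbon, and C8 bears the hydroxyl oxygen O2 with its hydrogen H2. H2 passes from O2 to O3: O2-H2 breaks and O3-H2 forms. C1 leaves C8 for C9: C1-C8 breaks and C1-C9 forms. C8-O2 rises to a double bond, and C9-O3 drops to a single bond. At the saddle point the reacting atoms C1, C9, O3, H2, O2 and C8 form a ring of six atoms. Two molecules result. One has a new three-membered ring of C9, C1 and the ester oxygen, and C9 now bears a hydroxyl group. The other is formaldehyde.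

On geometries from B3LYP-D3(BJ)/def2-SVP throughout: electronic energies in the gas phase, with barriers from the minimum at the reactant end of the path. This step's barrier is 76.0 kcal/mol at M06-2X/def2-TZVP and 78.0 kcal/mol at ωB97M-V/def2-TZVP: it moves by +2.0 kcal/mol. Among the 178 steps of its class computed alike the median move is +0.4 kcal/mol; between -0.5 kcal/mol and +2.2 kcal/mol lie eight of ten: this step lies inside that span. In the median the class hardly moves, by +0.4 kcal/mol: what matters is the allowance; the barrier at ωB97M-V/def2-TZVP of a next step computed alike is estimated by its barrier at M06-2X/def2-TZVP with the class's median added, give or take 1.8 kcal/mol: it held in eight of ten or more of these steps. With nothing added this step's barriers at M06-2X/def2-TZVP and at ωB97M-V/def2-TZVP lie 2.0 kcal/mol apart; the class's median added gives a sum of 76.4 kcal/mol, 1.6 kcal/mol away: within the allowance. The 178 steps counted include this step.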